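Let us start with what is drawn on the board: `CC/[N:9]=[C:1](\CC(=O)OC)[N:2](C)[C:4](C)=O>>CC[N:9](/[C:1](CC(=O)OC)=[N:2]/C)[C:4](C)=O`. On the left, N9 carries the ethyl group and is double-bonded to C1. C1 carries a methylene group, and that methylene leads on to the ester group. N2 carries a methyl group and also the acetyl group, whose carbonyl carbon is C4. On the right, N9 holds the ethyl group and the acetyl group, and N2 holds its methyl group alone and is double-bonded to C1. Reading across the arrow, C4-N9 forms, C4-N2 breaks, N2-C1 rises to a double bond and C1-N9 drops to a single bond.

As drawn, from left to right, this step is a 1,3-shift of an acyl group between the two nitrogens of an amidine.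

So what do we want to know? How high does this saddle point stand above the reactant? What happens to that number as we pass from one kind of energy to the next? How far does it move when we change the level on the same structures? And where does the step end?

We need a convention on the board: energies are given in electronic energy at ωB97M-V/def2-TZVP//B3LYP-D3(BJ)/def2-SVP in the gas phase, unless something else is named, and a barrier is counted from the reactant at its lowest located minimum. For this saddle point the calculation gives a 34.1 kcal/mol barrier in electronic energy above the reactant at its lowest located minimum at ωB97M-V/def2-TZVP//B3LYP-D3(BJ)/def2-SVP in the gas phase.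

Now we add the vibrational terms, one at a time. With the zero-point term, the step has a 32.4 kcal/mol barrier in electronic energy with zero-point energy above the reactant at its lowest located minimum at ωB97M-V/def2-TZVP//B3LYP-D3(BJ)/def2-SVP in the gas phase. Going on to enthalpy, we write down a 32.4 kcal/mol barrier in enthalpy above the reactant at its lowest located minimum at ωB97M-V/def2-TZVP//B3LYP-D3(BJ)/def2-SVP in the gas phase.

The free energy of activation is the difference in Gibbs energy between the saddle point and the reactant, the quantity that enters the rate constant in transition state theory.

For that quantity, the calculation has a 32.5 kcal/mol barrier in free energy (harmonic, 1 atm) above the reactant at its lowest located minimum at ωB97M-V/def2-TZVP//B3LYP-D3(BJ)/def2-SVP in the gas phase. Treating the low modes differently brings us to a 32.3 kcal/mol barrier in free energy (low modes after Grimme, 1 atm) above the reactant at its lowest located minimum at ωB97M-V/def2-TZVP//B3LYP-D3(BJ)/def2-SVP in the gas phase. Then we change the standard state. The harmonic treatment now gives a 32.5 kcal/mol barrier in free energy (harmonic, 1 M) above the reactant at its lowest located minimum at ωB97M-V/def2-TZVP//B3LYP-D3(BJ)/def2-SVP in the gas phase, and the treatment after Grimme gives a 32.3 kcal/mol barrier in free energy (low modes after Grimme, 1 M) above the reactant at its lowest located minimum at ωB97M-V/def2-TZVP//B3LYP-D3(BJ)/def2-SVP in the gas phase.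

Let us go back to the bare electronic energy and change the functional and the basis set. The barrier in electronic energy above the reactant at its lowest located minimum in the gas phase, always with the saddle point and the minima on both sides as optimised at B3LYP-D3(BJ)/def2-SVP, comes to 33.0 kcal/mol at B3LYP-D3(BJ)/def2-SVP, 32.8 kcal/mol at B3LYP/6-31G(d), 31.2 kcal/mol at PBE0-D3(BJ)/def2-SVP, 32.4 kcal/mol at ωB97X-D/def2-SVP and 34.1 kcal/mol at ωB97M-V/def2-TZVP.

We can take the shifts one at a time. To begin, set against B3LYP-D3(BJ)/def2-SVP, PBE0-D3(BJ)/def2-SVP//B3LYP-D3(BJ)/def2-SVP lowers the barrier, counted from the reactant at its lowest located minimum, by 1.8 kcal/mol, both in electronic energy in the gas phase. Next, set against B3LYP-D3(BJ)/def2-SVP, ωB97X-D/def2-SVP//B3LYP-D3(BJ)/def2-SVP moves the barrier, counted from the reactant at its lowest located minimum, by 0.6 kcal/mol, which counts as about the same, both in electronic energy in the gas phase. Finally, set against B3LYP-D3(BJ)/def2-SVP, B3LYP/6-31G(d)//B3LYP-D3(BJ)/def2-SVP moves the barrier, counted from the reactant at its lowest located minimum, by 0.2 kcal/mol, which counts as about the same, both in electronic energy in the gas phase.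

That leaves the end of the step. The step has a reaction energy in electronic energy between the minima at the two ends of the path at B3LYP-D3(BJ)/def2-SVP in the gas phase that comes to -0.6 kcal/mol. It also has a reaction energy in electronic energy between the minima at the two ends of the path at ωB97M-V/def2-TZVP//B3LYP-D3(BJ)/def2-SVP in the gas phase that comes to -1.1 kcal/mol.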